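`COC(=O)[C@:1]12[C@H]([N+](=O)[O-])[C@H](C)[C@H:3]([CH:6]=[CH:8]1)[O:9][C:2]2=O`

On the left, a methyl ester sits on the bridgehead carbon C1, the ring carbon next to C1 carries a nitro group, and the ring carbon next to the other bridgehead, C3, carries a methyl group: `COC(=O)[C@:1]12[C@H]([N+](=O)[O-])[C@H](C)[C@H:3]([CH:6]=[CH:8]1)[O:9][C:2]2=O>>COC(=O)[C:1]1=[CH:8][CH:6]=[CH:3][C@@H](C)[C@H]1[N+](=O)[O-].O=[C:2]=[O:9]`. As drawn, from left to right, this step is a retro-Diels-Alder loss of carbon dioxide from the bicyclic adduct of a 2-pyrone and an alkene.

The reactant is a single molecule with three bridges of two atoms each running between C1 and C3. The first bridge is the pair of carbons with the nitro and methyl groups. The second is the carbon-carbon double bond between C6 and C8, with C8 on C1 and C6 on C3. The third is a cyclic ester link: its carbonyl carbon C2 is bonded to C1, and its ring oxygen O9 is bonded to C3. Any two of these bridges make a six-membered ring. C1 carries no hydrogen, and C3 carries one.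

The right side holds two molecules. One is the cyclohexadiene `COC(=O)[C:1]1=[CH:8][CH:6]=[CH:3][C@@H](C)[C@H]1[N+](=O)[O-]`, and the other is carbon dioxide, `O=[C:2]=[O:9]`, made up of C2, O9 and the carbonyl oxygen of C2. Two bonds break, C1-C2 and C3-O9, and no new bond joins atoms that were unconnected on the left. C1-C8 rises to a double bond, C6-C3 rises to a double bond, C8-C6 drops to a single bond, and O9-C2 rises to a double bond. The ester group ends up directly on the diene, at its C1 end.

A single level serves throughout, B3LYP-D3(BJ)/def2-SVP in the gas phase, for geometries and harmonic frequencies too; in this class one molecule becomes two; the two reaction energies told here are taken between the separate, relaxed molecules of the two sides, as the product side's energy less the reactant side's. The electronic reaction energy of this step, -9.2 kcal/mol, becomes -12.5 kcal/mol with zero-point energy: the correction amounts to -3.3 kcal/mol. The correction is a change in zero-point energy, the energy that every vibration keeps even at absolute zero: one molecule ends as two, so some vibrations have turned into free motion, and the product side holds less zero-point energy. Across all classes, over 8,144 computed steps in which one molecule becomes two (none larger than 24 non-hydrogen atoms), the median correction is -3.8 kcal/mol, four in five from -5.0 kcal/mol to -2.4 kcal/mol; so a step of no known class is estimated by its electronic reaction energy less 3.8 kcal/mol, with 1.4 kcal/mol as the margin. For the 384 steps counted in this class alone the correction has a median of -3.6 kcal/mol and spans -3.8 kcal/mol to -3.1 kcal/mol in four cases of five; this step lies inside that range. The reaction energy with zero-point energy of a further step of this class is estimated by its electronic reaction energy less 3.6 kcal/mol, the margin being 0.5 kcal/mol (how far that range reaches from its median); the margins told here describe the correction's spread, not the reaction energy's accuracy. Here the rule by the count of molecules yields -13.0 kcal/mol and the calculation -12.5 kcal/mol: a gap of 0.5 kcal/mol, inside that rule's margin of 1.4 kcal/mol. The class's rule yields -9.2 kcal/mol less 3.6 kcal/mol, that is -12.8 kcal/mol, and leaves 0.3 kcal/mol to the computed -12.5 kcal/mol: inside the class's margin of 0.5 kcal/mol; on this step the class's rule is the closer of the two.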